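What the forecaster could see was the drawing of the reaction, the bonds that change, the level of theory and the medium. What it could not see was any number from the calculation. The reaction before it was `CC(=O)[C:7]#[N+:9][N-:6]C.C[C:5]#[C:3]CO>>CC(=O)[c:7]1[n:9][n:6](C)[c:5](C)[c:3]1CO`. The step drawn here, read from left to right, is a 1,3-dipolar cycloaddition of a nitrile imine to an alkyne. Partner A is `C[N-:6][N+:9]#[C:7]C(C)=O`, which bears N6, C7 and N9, and partner B is `C[C:5]#[C:3]CO`, which bears C3 and C5.

Partner A carries an acetyl group on C7 and a methyl group on N6, with N9 between them. Partner B carries a methyl group on C5 and a hydroxymethyl group on C3. Two bonds form, C7-C3 and N6-C5, and a ring of five atoms closes, made of C7, N9, N6, C5 and C3.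

The forecaster reasoned that the acetyl group on C7 would lower the acceptor orbital of partner A. It reasoned that the groups on C5 and C3 would make partner B a donor. The forecaster thought an alkyne with groups on both ends should be a little slow to react. From these two points the forecaster inferred a figure for the barrier. The forecaster reasoned that C7 would be the softer end of partner A and that its bond to C3 should be further along. It expected N6-C5 to trail, and it guessed a length for each of the two bonds. The forecaster argued that a strongly exothermic ring closure should have an early transition state.

Now the calculation. Here the level is B3LYP-D3(BJ)/def2-TZVP//B3LYP-D3(BJ)/def2-SVP in the gas phase, energies are told in electronic energy and a barrier is measured from the separated molecules, save where something else is named. The step faces a 3.9 kcal/mol barrier in electronic energy above the separated molecules at B3LYP-D3(BJ)/def2-TZVP//B3LYP-D3(BJ)/def2-SVP in the gas phase. The blind forecast of 13.0 kcal/mol for the barrier in electronic energy above the separated molecules at B3LYP-D3(BJ)/def2-TZVP//B3LYP-D3(BJ)/def2-SVP in the gas phase lies 9.1 kcal/mol over the calculated value. Over the full step the calculation has a reaction energy that comes to -107.7 kcal/mol in electronic energy between the separate, relaxed molecules of the two sides at B3LYP-D3(BJ)/def2-TZVP//B3LYP-D3(BJ)/def2-SVP in the gas phase. The path runs in one stage.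

What of the orbitals on the two partners? The calculation places the HOMO of partner B at -7.0 eV at B3LYP-D3(BJ)/def2-SVP and the LUMO of partner A at -1.6 eV at B3LYP-D3(BJ)/def2-SVP. The gap from the HOMO of partner B to the LUMO of partner A at B3LYP-D3(BJ)/def2-SVP, 5.4 eV, is smaller than the gap from the HOMO of partner A to the LUMO of partner B at B3LYP-D3(BJ)/def2-SVP, 7.2 eV.

Bending the molecules into shape comes at a price. Partner A needs 12.3 kcal/mol of electronic energy to distort partner A into its transition-state shape at B3LYP-D3(BJ)/def2-SVP in the gas phase. Partner B needs 7.8 kcal/mol of electronic energy to distort partner B into its transition-state shape at B3LYP-D3(BJ)/def2-SVP in the gas phase. Against these stands an electronic interaction energy of -20.7 kcal/mol between the two distorted partners at the transition state at B3LYP-D3(BJ)/def2-SVP in the gas phase.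

On to the geometry at the saddle point, where the ring is taking shape. The optimised structure has C7-C3 at 2.37 Å at the transition state. The forecast of 2.25 Å for C7-C3 is 0.12 Å shorter than the calculated value and counts as a hit. The other new bond comes in with N6-C5 at 2.54 Å. The forecast of 2.45 Å for N6-C5 is 0.09 Å shorter than the calculated value and counts as a hit. At the product end, the same two bonds are settled, with C7-C3 at 1.43 Å at the product end of the path and N6-C5 at 1.38 Å.

Lengths give one view of the bonds, and bond orders give another. The bond orders are of Wiberg's kind, in the IAO basis and the charges are IAO charges, at B3LYP-D3(BJ)/def2-SVP. The two new bonds stand at a C7-C3 bond order of 0.20 at the transition state and an N6-C5 bond order of 0.13. Inside the partners, the computed structure has an N9-N6 bond order of 1.55, a C7-N9 bond order of 1.94 and a C3-C5 bond order of 2.59.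

How far has the ring closure come at this point? C7-C3 has made 16% of its change in bond order, and N6-C5 has made 11% of its change in bond order. The two forming bonds have made 13% of their change in bond order on average. The two bonds also give a synchronicity of 0.81 at the transition state. The blind forecast that the transition state would be early holds: the saddle point is early.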